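The reactant `[CH3:3][c:5]1cn[n:9](C)[cH:1]1` is a five-membered ring of three carbons and two adjacent nitrogens. N9 carries a methyl group and is bonded to C1, a ring carbon that bears one hydrogen. C1 is bonded in turn to C5, the ring carbon that holds the methyl carbon C3. In the product `[CH3:3][C@@H:1]1[C+:5]=C[N-][N:9]1C` the same methyl carbon sits on C1, which now has four single bonds and is a stereocentre, while C5 is drawn with a formal positive charge and the unmethylated nitrogen with a formal negative charge. Written with labels, the step is `C[n:9]1nc[c:5]([CH3:3])[cH:1]1>>C[N:9]1[N-]C=[C+:5][C@H:1]1[CH3:3]`. C5-C3 breaks and C1-C3 forms, and nothing enters or leaves the molecule. C1, C5 and C3 are the three reacting atoms, and they make up a three-membered ring at the transition state.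

From the structures one would expect a costly step. The forecaster reasoned that the ring would give up its delocalised sextet and that the drawn charges would find no stabilising surroundings. The forecaster concluded that the product should lie high above the reactant and that the barrier should be set mainly by this climb. The forecaster inferred that the transition state should therefore be late. The forecaster pictured the methyl carbon bridging the two ring carbons, so that the old bond would loosen as the new one tightened. It expected the two bonds to change together and the path to run in one stage through one saddle point.

Two conventions are needed to follow the path: energies are given in electronic energy at B3LYP-D3(BJ)/def2-SVP in the gas phase, unless something else is named, and a barrier is counted from the minimum at the reactant end of the path. Further, bond orders are Wiberg bond orders in the IAO basis.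

The place to look at the start of the stretch is the methyl carbon and its distances to the two ring carbons: at 3% of the stretch of the path in which the bonds change the electronic energy at B3LYP-D3(BJ)/def2-SVP in the gas phase is 58.9 kcal/mol above the minimum at the reactant end of the path, with C1-C3 at 2.19 Å (bond order 0.05), C5-C3 at 1.58 Å (0.97). What to look at next is the same pair of distances and bond orders in the middle of the stretch, where C3 stands between C1 and C5: at 50% of that stretch the energy is 96.2 kcal/mol, with C1-C3 at 1.82 Å (bond order 0.53), C5-C3 at 1.92 Å (0.48).

Where does the transition state lie? According to the calculation, the transition state comes at 54% of the stretch of the path in which the bonds change. On its position, the blind forecast that the transition state would be late holds: judged by how far the bond changes have come, the transition state is late.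

How do the two bonds stand there? The calculation finds that C5-C3 and C1-C3 are about equally far along at the transition state. The midpoints of the two changes can be given as well: C5-C3 is half changed at 47% of the stretch of the path in which the bonds change, and C1-C3 is half changed at 48% of that stretch. On the sequence, the blind forecast that the two bonds would change together along the path is left without a verdict here. On the shape of the path, the forecast that the path would run in one stage holds: along the path the bonds change in one stage.

How high is the top of the path? The calculation gives a barrier of 96.6 kcal/mol in electronic energy above the minimum at the reactant end of the path at B3LYP-D3(BJ)/def2-SVP in the gas phase. Energies on the same geometries give a barrier of 91.8 kcal/mol in electronic energy above the minimum at the reactant end of the path at ωB97M-V/def2-TZVP//B3LYP-D3(BJ)/def2-SVP in the gas phase. On the height, the blind forecast of 80.0 kcal/mol for the barrier in electronic energy above the minimum at the reactant end of the path at B3LYP-D3(BJ)/def2-SVP in the gas phase came out 16.6 kcal/mol too low.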